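`c1ccc([N+:8](=[CH2:5])[O-:3])cc1.O=C[CH:6]=[CH2:2]>>O=C[C@@H:6]1[O:3][N:8](c2ccccc2)[CH2:5][CH2:2]1`

`c1ccc([N+:8](=[CH2:5])[O-:3])cc1.CO[CH:6]=[CH2:2]>>CO[C@H:6]1[O:3][N:8](c2ccccc2)[CH2:5][CH2:2]1`

The pair shown is made of two reactions of a single class: from left to right as drawn, a 1,3-dipolar cycloaddition of a nitrone to an alkene each time.

The formyl member and the methoxy member have the same nitrone on the left-hand side: N8 carries a phenyl ring and O3 and is double-bonded to the methylene carbon C5, with a formal plus charge on N8 and a formal minus charge on O3. Beside the nitrone stands an alkene, with C2 as its methylene end and C6 as the carbon that bears a substituent. The right-hand side of each reaction is one molecule, a saturated ring of five atoms that runs O3, N8, C5, C2, C6 and back to O3. It has two bonds that the left-hand side does not have: C5-C2 and O3-C6. C5-N8 drops to a single bond, C2-C6 drops to a single bond, and the two formal charges are gone. The one group that is changed is the substituent: a formyl group, bound through its carbon, in the formyl member, and a methoxy group, bound through its oxygen, in the methoxy member. On both sides it sits directly on C6, an atom whose bonds change: an alkene carbon on the left-hand side, a ring carbon bonded to O3 on the right-hand side.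

Either member's reaction energy is a difference between the separate, relaxed molecules of the two sides: right-hand side less left-hand side; the four reaction energies are computed at B3LYP-D3(BJ)/def2-SVP for the gas phase; the same structures, optimised at B3LYP-D3(BJ)/def2-SVP, are used for both kinds of energy, and the harmonic frequencies come from that level; which member has the lower, that is the more negative, reaction energy is said only for differences above 1.0 kcal/mol; zero-point correction means adding, for each molecule, the energy that its harmonic vibrations keep at absolute zero.

Taken in electronic energy, the reaction energy is -34.4 kcal/mol in the formyl member's case and -41.1 kcal/mol in the methoxy member's: the methoxy member is lower in reaction energy by 6.7 kcal/mol.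

The formyl member's reaction energy in the zero-point-corrected energy amounts to -30.1 kcal/mol, the methoxy member's to -36.9 kcal/mol: the methoxy member is lower in reaction energy by 6.8 kcal/mol.

The difference, the methoxy member's reaction energy less the formyl member's, is what a formal exchange would cost or give: the methoxy member's reaction forwards together with the formyl member's backwards.

The step from electronic energy to the zero-point-corrected energy changes the reaction energy of the formyl member by +4.3 kcal/mol and that of the methoxy member by +4.2 kcal/mol; that takes the difference from -6.7 kcal/mol to -6.8 kcal/mol: a change of 0.1 kcal/mol.

For 286 pairs from 353 reactions of the class, 0.2 kcal/mol is the median size of a difference's change, 4.3 kcal/mol that of a reaction energy's shift; in eight pairs out of ten the change is 0.5 kcal/mol or less; of 195 pairs with a lower member in electronic energy, that member is still the lower in the zero-point-corrected energy in 190, the other one in none, and the call is too close in 5; this pair is part of that count.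

If a further pair from the class is to be judged, the difference in the zero-point-corrected energy can be put equal to the one in electronic energy, a rule that is off by 0.5 kcal/mol or less eight times out of ten; in 190 of the 195 ranked pairs the lower member stays the same; for a single reaction energy the median shift is 4.3 kcal/mol, two times the difference's 0.2 kcal/mol or more; agreement between the two settings is counted; the accuracy of the harmonic treatment is a separate matter.

Carried over unchanged, this pair's difference would be off by 0.1 kcal/mol, within the 0.5 kcal/mol allowed; the ranking is the same both times: the methoxy member lies lower in electronic energy and in the zero-point-corrected energy.

How often such an estimate holds was counted on some computed cases of the class; for further cases it may hold less often.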